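`CC(C)[C@@:5]1(C(F)(F)F)[CH2:8][C:1](=O)[O:3]1>>CC(C)[C:5](C(F)(F)F)=[O:3].O=[C:1]=[CH2:8]`

`CC(=O)OC[C@:5]1(C(F)(F)F)[CH2:8][C:1](=O)[O:3]1>>CC(=O)OC[C:5](C(F)(F)F)=[O:3].O=[C:1]=[CH2:8]`

One class holds both reactions shown: taken from left to right as drawn, either one is a [2+2] cycloreversion of a beta-lactone to a ketene and a carbonyl compound.

One group is swapped between the two structures: the substituent on C5 is isopropyl in the isopropyl member and acetoxymethyl in the acetoxymethyl member. On the left-hand side of each reaction stands one molecule, a beta-lactone with a four-membered ring. The ring runs C5, C8, C1, O3 and back to C5, and C1 also carries a carbonyl oxygen outside the ring. On the right-hand side stand two molecules: ketene, made up of C8, C1 and that carbonyl oxygen, and a ketone that holds C5 and O3. The ketene carries neither of the swapped groups. For both reactions, C8-C5 and O3-C1 break. The right-hand side also has two double bonds that the left-hand side lacks: C8-C1 rises to a double bond in the ketene, and C5-O3 rises to a double bond in the ketone. In the isopropyl member the group is joined through its central carbon to C5, an atom whose bonds change, and on the right-hand side it sits on C5 as the carbonyl carbon of the ketone. In the acetoxymethyl member the group is joined to that same atom through its methylene carbon on each side, with the ester oxygen and the ester carbonyl further off.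

Reaction energies are ranked with their signs, the more negative being the lower, and not ranked at 1.0 kcal/mol or less apart; reactants and products keep their gas-phase structures, and the solvent model is applied to these in a single-point calculation; one definition serves both members: right-hand side less left-hand side, taken between the separate, relaxed molecules of the two sides; neither the kind of energy nor the level changes: each number is an electronic reaction energy at B3LYP-D3(BJ)/def2-SVP.

Taken in the gas phase, the reaction energy is 33.0 kcal/mol in the isopropyl member's case and 36.4 kcal/mol in the acetoxymethyl member's; the difference comes to 3.4 kcal/mol, and the lower value belongs to the isopropyl member.

For the reaction energy in a conductor-like polarizable continuum model of toluene the calculation returns 33.2 kcal/mol for the isopropyl member and 36.0 kcal/mol for the acetoxymethyl member; the isopropyl member's reaction energy is the lower of the two, by 2.8 kcal/mol.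

The acetoxymethyl member's reaction energy less the isopropyl member's equals the energy of an exchange on paper, in which the acetoxymethyl member's reaction runs forwards and the isopropyl member's backwards.

The step from the gas phase to the conductor-like model of toluene changes the reaction energy of the isopropyl member by +0.2 kcal/mol and that of the acetoxymethyl member by -0.4 kcal/mol: the difference goes from +3.4 kcal/mol to +2.8 kcal/mol, a change of 0.6 kcal/mol.

The count for this class covers 170 pairs built from 138 reactions: the median shift of a reaction energy is 0.2 kcal/mol in size, the median change of a difference 0.2 kcal/mol; eight in ten differences change by 0.5 kcal/mol or less; a lower member is named in the gas phase in 136 pairs; in the conductor-like model of toluene that member stays lower in 135, gives way in none, and the call is too close in 1; this pair is part of that count.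

If a further pair from the class is to be judged, no correction is applied: the difference in the gas phase is taken over in the conductor-like model of toluene, and eight times out of ten that misses by 0.5 kcal/mol or less; the lower member stays the lower in 135 of 136 pairs that can be ranked; here the difference is no steadier than a single reaction energy, whose median shift is 0.2 kcal/mol against 0.2 kcal/mol; agreement between the two settings is counted; the accuracy of the continuum model is a separate matter.

This pair's own difference changes by 0.6 kcal/mol between the two settings, outside the rule's 0.5 kcal/mol; the ranking is the same both times: the isopropyl member lies lower in the gas phase and in the conductor-like model of toluene.

How often such an estimate holds was counted on some computed cases of the class; for further cases it may hold less often.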